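Of the two bonds that close a ring in this step, which has come further at the saddle point, and how high does that point stand? The step is drawn as `C/[CH:7]=[N+:1]1/CCC(=O)[N-:8]1.C[N:9]=[CH2:6]>>C[C@H:7]1[N:1]2CCC(=O)[N:8]2[N:9](C)[CH2:6]1`. The step drawn here, read from left to right, is a 1,3-dipolar cycloaddition of an azomethine imine to an imine. This way round is one of two ways in which these two partners could add; calculation alone does not settle which way such partners take in an experiment. In what comes next, partner A is `C/[CH:7]=[N+:1]1/CCC(=O)[N-:8]1`, which bears N1, C7 and N8, and partner B is `[CH2:6]=[N:9]C`, which bears C6 and N9.

Partner A is built on a five-membered ring. In that ring N1 carries the formal positive charge and N8 the formal negative charge, and N8 is bonded to the carbonyl group. C7 lies outside the ring, joined to N1 by a double bond, and carries a methyl group. Partner B has a methylene end at C6 and a methyl group on N9. Two bonds form, C7-C6 and N8-N9. C7-N1 drops to a single bond, and C6-N9 drops to a single bond. The product is drawn with two five-membered rings sharing one edge.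

How long are the new bonds at the saddle point? The optimised structure, of exo shape, has C7-C6 at 1.95 Å and N8-N9 at 2.25 Å at the transition state, and the product has C7-C6 measuring 1.56 Å at the product end of the path and N8-N9 measuring 1.38 Å. Bond orders give a second measure, and the charges are IAO charges and the bond orders are of Wiberg's kind, in the IAO basis, at B3LYP-D3(BJ)/def2-SVP. The new bonds have a bond order of 0.53 for C7-C6 at the transition state and a bond order of 0.29 for N8-N9. The bonds drawn double in the reactants have a bond order of 1.23 for C7-N1 and a bond order of 1.46 for C6-N9. How far has each new bond come? Here C7-C6 stands at 55% of its change in bond order, while N8-N9 stands at 28% of its change in bond order. At the transition state, C7-C6 is further along than N8-N9. Where on the path does this structure lie? On average the two forming bonds stand at 41% of their change in bond order at the transition state, and the saddle point is central. The motion across the saddle point has a single imaginary frequency of 501i cm-1, and in it C7-C6 makes up 84% of the stretching of the two forming bonds in the imaginary mode.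

Which partner gives electrons on the way there? Partner A has given up 0.11 e of charge at the transition state, and partner B has taken up 0.11 e of charge at the transition state.

How high is the climb? Unless something else is named, an energy here is an electronic energy at PBE0-D3(BJ)/def2-TZVP on geometries from B3LYP-D3(BJ)/def2-SVP in the gas phase and a barrier is counted from the separated molecules. For this step the calculation gives a 15.8 kcal/mol barrier at PBE0-D3(BJ)/def2-TZVP//B3LYP-D3(BJ)/def2-SVP in the gas phase, in electronic energy, above the separated molecules. What does it cost to bend each partner into shape, and what do the bent partners win back from each other? The 23.5 kcal/mol of electronic energy to distort partner A, the 13.4 kcal/mol of electronic energy to distort partner B and the electronic interaction energy of -23.8 kcal/mol between them add up to the barrier of 13.1 kcal/mol in electronic energy above the separated molecules at B3LYP-D3(BJ)/def2-SVP in the gas phase. Where does the step end? The path closes with a reaction energy of -15.1 kcal/mol at PBE0-D3(BJ)/def2-TZVP//B3LYP-D3(BJ)/def2-SVP in the gas phase, in electronic energy, between the separate, relaxed molecules of the two sides.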